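Notes to self on this step, drawing first: `[CH:6]#[N+:1][CH2-:8].COC(=O)[C:3]#[N:7]>>COC(=O)[C:3]1=[N:7][CH2:8][N:1]=[CH:6]1`. On the left, C3 carries the ester group and is triple-bonded to N7, which makes up the cyano group. In the other molecule N1 sits in the middle with a formal positive charge; C6 carries one hydrogen and is triple-bonded to N1, and C8 is a methylene end with a formal negative charge. Partner A is `[CH:6]#[N+:1][CH2-:8]`, which bears N1, C6 and C8, and partner B is `COC(=O)[C:3]#[N:7]`, which bears C3 and N7. As drawn, from left to right, this step is a 1,3-dipolar cycloaddition of a nitrile ylide to a nitrile.

Reading the two sides against each other: two bonds form, C6-C3 and C8-N7. C3-N7 and N1-C6 are each drawn triple on the left and double on the right. The product `COC(=O)C1=NCN=C1` is a five-membered ring with the ester group on it.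

Open questions. Do the two new bonds come in at the same pace, or does one of them run ahead? Where does the saddle point lie between the two ends? Which partner gives electrons, and what does it cost to bend each partner into shape? How high is the climb, and where does the step end?

Geometry to start with. The saddle point shows lengths of 2.25 Å for C6-C3 and 2.33 Å for C8-N7 at the transition state. For scale, the product has C6-C3 at 1.49 Å at the product end of the path and C8-N7 at 1.45 Å. A note on terms: by bond order is meant the Wiberg bond order in the IAO basis, by charge the IAO charge, at B3LYP-D3(BJ)/def2-SVP. The forming bonds stand at a bond order of 0.26 for C6-C3 at the transition state and a bond order of 0.24 for C8-N7. The two forming bonds have made 23% of their change in bond order on average. C6-C3 and C8-N7 are about equally far along at the transition state, with a synchronicity of 0.96 at the transition state. The cyano bond and the bond from N1 to the methylene end show a bond order of 2.59 for C3-N7 at the transition state and a bond order of 1.52 for N1-C8. As for position, this is an early transition state, and along the path the bonds change in one stage.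

Next, the electrons: partner A has given up 0.20 e of charge at the transition state, and partner B has taken up 0.20 e of charge at the transition state.

Now for energies. What follows is electronic energy at ωB97M-V/def2-TZVP on geometries from B3LYP-D3(BJ)/def2-SVP in the gas phase wherever nothing else is named, with each barrier counted from the complex of the two partners. Bending each partner has its price: the electronic distortion energy of partner B at B3LYP-D3(BJ)/def2-SVP in the gas phase, 5.4 kcal/mol, is smaller than that of partner A, 12.4 kcal/mol. The calculation also finds an electronic interaction energy of -17.1 kcal/mol between the two distorted partners at the transition state at B3LYP-D3(BJ)/def2-SVP in the gas phase.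

Now the climb. In the calculation, with the saddle point and the minima on both sides kept as optimised at B3LYP-D3(BJ)/def2-SVP, the barrier in electronic energy above the complex of the two partners in the gas phase comes to 7.3 kcal/mol at B3LYP-D3(BJ)/def2-SVP, 8.7 kcal/mol at M06-2X/6-311+G(d,p), 5.6 kcal/mol at PBE0-D3(BJ)/def2-SVP, 9.0 kcal/mol at ωB97X-D/def2-TZVP and 8.4 kcal/mol at ωB97M-V/def2-TZVP.

And the end of the step: the computed value is a -63.9 kcal/mol reaction energy in electronic energy between the minima at the two ends of the path at ωB97M-V/def2-TZVP//B3LYP-D3(BJ)/def2-SVP in the gas phase.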